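We start at the reactant end of the path, with the whole change written on the board: `C#[C:2][CH2:1][NH:6]/[CH:8]=[C:5](\N)O>>C#[C:2][C@@:5](N)(O)/[CH:8]=[NH+:6]/[CH2-:1]`. Let us read the left side atom by atom. C2 is the inner carbon of a terminal alkyne, and it is bonded to the methylene carbon C1. C1 is bonded to the nitrogen N6, which carries one hydrogen. N6 is bonded to C8, and C8 is joined by a double bond to C5. C5 bears an amino group and a hydroxy group, and it has three neighbours.

Now the right side. The alkynyl unit is bonded to C5, which has four neighbours: C2, C8, the amino group and the hydroxy group. The amino and hydroxy groups stay on C5, and the triple bond stays as drawn. C8 is doubly bonded to N6. N6 carries a formal plus charge, and C1, a methylene end, carries a formal minus charge.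

So the drawn structures demand this: C5-C2 forms and C1-C2 breaks, which moves the alkynyl unit from C1 to C5. C5-C8 drops to a single bond, and N6-C8 rises to a double bond. C1-N6 is drawn single on both sides. The reacting atoms C1, C2, C5, C8 and N6 form a ring of five atoms at the transition state.

Two conventions for what comes next: energies are given in electronic energy at B3LYP-D3(BJ)/def2-SVP in the gas phase, unless something else is named, and a barrier is counted from the minimum at the reactant end of the path, and the bond orders are of Wiberg's kind, in the IAO basis and the charges are IAO charges.

The two bonds to watch are C5-C2 and C1-C2. At 3% of the stretch of the path in which the bonds change the electronic energy at B3LYP-D3(BJ)/def2-SVP in the gas phase is 29.3 kcal/mol above the minimum at the reactant end of the path, with C5-C2 at 2.28 Å (bond order 0.09), C1-C2 at 1.53 Å (1.00).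

Where does the transition state lie? The transition state lies at 63% of the stretch of the path in which the bonds change.

What are the lengths and bond orders of C5-C2 and C1-C2 at that saddle point? At 63% of the stretch of the path in which the bonds change the electronic energy at B3LYP-D3(BJ)/def2-SVP in the gas phase is 74.8 kcal/mol above the minimum at the reactant end of the path, with C5-C2 at 1.71 Å (bond order 0.73), C1-C2 at 2.15 Å (0.38).

How high is the barrier? The climb comes out as a barrier of 74.8 kcal/mol in electronic energy above the minimum at the reactant end of the path at B3LYP-D3(BJ)/def2-SVP in the gas phase, with a barrier of 79.3 kcal/mol in electronic energy above the minimum at the reactant end of the path at ωB97M-V/def2-TZVP//B3LYP-D3(BJ)/def2-SVP in the gas phase beside it.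

How far have the bond changes come at that saddle point? Judged by how far the bond changes have come at the transition state, 69% on average (under 40% early, over 60% late), the transition state is late; the per cent of the stretch says where it lies on the way, which is another measure. The path runs in one stage.

We turn once more to C5-C2 and C1-C2. At 98% of the stretch of the path in which the bonds change the electronic energy at B3LYP-D3(BJ)/def2-SVP in the gas phase is 63.5 kcal/mol above the minimum at the reactant end of the path, with C5-C2 at 1.54 Å (bond order 0.93), C1-C2 at 2.60 Å (0.07). At 98% of that stretch the path is not yet at its end: the energy there lies 35.6 kcal/mol above the minimum at the product end of the path. The calculation gives a reaction energy of 27.9 kcal/mol in electronic energy between the minima at the two ends of the path at B3LYP-D3(BJ)/def2-SVP in the gas phase.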